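`[CH:8]#[N+:5][S-:1].O=C(OCc1ccccc1)[CH:6]=[CH2:4]`

Student: What happens, bond by bond, when this nitrile sulfide meets the alkene, and how high is the barrier?

Tutor: Two bonds have to be made, C8-C6 and S1-C4, and the step as drawn is `[CH:8]#[N+:5][S-:1].O=C(OCc1ccccc1)[CH:6]=[CH2:4]>>O=C(OCc1ccccc1)[C@@H:6]1[CH:8]=[N:5][S:1][CH2:4]1`. The step drawn here, read from left to right, is a 1,3-dipolar cycloaddition of a nitrile sulfide to an alkene.

Take the left side atom by atom. In the nitrile sulfide, C8 carries one hydrogen and a triple bond to N5, and N5 is joined to S1. The drawing puts a positive formal charge on N5 and a negative formal charge on S1. In the alkene, C6 bears the benzyl ester group, and C4 is the methylene end. Now take the right side. C8 is joined to C6 and S1 is joined to C4, so the two ends of the nitrile sulfide have both found a carbon of the alkene. The new ring has five members. The drawing on the right shows no formal charge at all.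

No bond is drawn as broken outright, but two lose multiplicity in the drawing. C8-N5 is triple on the left and double on the right, and C6-C4 drops to a single bond.

With the drawing clear, we can walk along the path from the left side to the right. Two conventions come ahead of the numbers. Barriers are counted from the complex of the two partners; unless something else is named they are given in electronic energy, in the gas phase, at B3LYP-D3(BJ)/def2-SVP. Bond orders are Wiberg bond orders in the IAO basis.

Look at the distance between C8 and C6 and the one between S1 and C4: at 25% of the stretch of the path in which the bonds change the electronic energy at B3LYP-D3(BJ)/def2-SVP in the gas phase is 7.7 kcal/mol above the complex of the two partners, with C8-C6 at 2.48 Å (bond order 0.12), S1-C4 at 2.75 Å (0.19).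

Where does the transition state lie? The transition state lies at 40% of the stretch of the path in which the bonds change.

How far have the bond changes come there? Judged by how far the bond changes have come, the transition state is early.

The transition state is s-trans: the carbonyl group on C6 has its oxygen on the side of its bond to C6 away from the double bond C6-C4.

How high is the barrier? The calculation gives a 9.4 kcal/mol barrier in electronic energy above the complex of the two partners at B3LYP-D3(BJ)/def2-SVP in the gas phase, and beside it stands an 11.8 kcal/mol barrier in electronic energy above the complex of the two partners at ωB97M-V/def2-TZVP//B3LYP-D3(BJ)/def2-SVP in the gas phase.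

Along the path the bonds change in one stage.

Now return to C8-C6 and S1-C4: at 96% of the stretch of the path in which the bonds change the electronic energy at B3LYP-D3(BJ)/def2-SVP in the gas phase is 23.0 kcal/mol below the complex of the two partners, with C8-C6 at 1.57 Å (bond order 0.92), S1-C4 at 2.13 Å (0.88). At 96% of that stretch the path is not yet at its end: the energy there lies 10.8 kcal/mol above the minimum at the product end of the path. The calculation gives a -33.8 kcal/mol reaction energy in electronic energy between the minima at the two ends of the path at B3LYP-D3(BJ)/def2-SVP in the gas phase. This step's reaction energy is better taken from ωB97M-V/def2-TZVP, which on the same geometries gives -42.2 kcal/mol.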